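In the step `[NH:4]=[CH2:6].C[N-:1][NH+:3]=[CH2:9]>>C[N:1]([CH2:6][NH2:4])[N:3]=[CH2:9]`, a methyl group stands on N1, which carries the formal negative charge. Its neighbour N3 carries the formal positive charge and bears the hydrogen H3 and a double bond to the methylene carbon C9. In the other reactant, N4, with one hydrogen of its own, is double-bonded to the methylene carbon C6.

What has to change? C6-N1 forms, and this new bond joins the two molecules. N3-H3 breaks and N4-H3 forms, so H3 passes from one nitrogen to the other. C6-N4 drops to a single bond.

The saddle point of this step and the minima on both sides were optimised at B3LYP-D3(BJ)/def2-SVP in the gas phase. Every other level is a single point on those geometries. How high is the barrier at the geometry's own level, and what number does each other level give for this saddle point?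

Barriers are counted from the separated molecules; unless something else is named they are given in electronic energy, in the gas phase, at B3LYP-D3(BJ)/def2-SVP. For this step the calculation finds an 11.0 kcal/mol barrier in electronic energy above the separated molecules at B3LYP-D3(BJ)/def2-SVP in the gas phase.

What does B3LYP/def2-SVP give on those geometries? The calculation yields a 15.3 kcal/mol barrier in electronic energy above the separated molecules at B3LYP/def2-SVP//B3LYP-D3(BJ)/def2-SVP in the gas phase.

The next level has another functional and another basis set. What does ωB97M-V/def2-TZVP give? On the same geometries the computed value is a 15.3 kcal/mol barrier in electronic energy above the separated molecules at ωB97M-V/def2-TZVP//B3LYP-D3(BJ)/def2-SVP in the gas phase.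

How large is each shift against the geometry's own level, and in which direction? Taking the levels in the same order, at B3LYP-D3(BJ)/def2-SVP, in electronic energy, the D3(BJ) dispersion term lowers the barrier, counted from the separated molecules, by 4.3 kcal/mol. Then, in electronic energy in the gas phase, the change from B3LYP-D3(BJ)/def2-SVP to ωB97M-V/def2-TZVP//B3LYP-D3(BJ)/def2-SVP raises the barrier, counted from the separated molecules, by 4.3 kcal/mol.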